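The bonds to be made and broken stand in the labelled reaction `C/[N+:2]([O-:9])=[CH:8]/c1ccc(F)cc1.C[C:4]#[CH:3]>>C[N:2]1[O:9][C:4](C)=[CH:3][C@H:8]1c1ccc(F)cc1`. As drawn, from left to right, this step is a 1,3-dipolar cycloaddition of a nitrone to an alkyne. The nitrone, `C/[N+:2]([O-:9])=[CH:8]/c1ccc(F)cc1`, contributes a chain of three atoms: O9, N2 and C8. N2 carries the formal positive charge and a methyl group. O9 carries the formal negative charge and is bonded to N2 alone. C8 carries one hydrogen and a para-fluorophenyl group. The alkyne, `C[C:4]#[CH:3]`, is propyne and contributes two atoms: C3 is the terminal carbon with its one hydrogen, and C4 is the inner carbon, which bears a methyl group.

Two new bonds link the two molecules. C8-C3 forms between the aryl-bearing carbon of the nitrone and the terminal carbon of the alkyne. O9-C4 forms between the oxygen of the nitrone and the methyl-bearing carbon of the alkyne. A ring then closes that runs from N2 through O9, C4, C3 and C8 and back to N2. Three bonds already present are also involved. C8-N2 is a double bond in the nitrone and drops to a single bond. C3-C4 is drawn as a triple bond in the alkyne and as a double bond in the product. N2-O9 is drawn as a single bond on both sides, and the two formal charges that N2 and O9 carry in the nitrone are absent from the product. Every pair of atoms bonded in the reactants stays bonded in the product.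

The product is `C[N:2]1[O:9][C:4](C)=[CH:3][C@H:8]1c1ccc(F)cc1`. In it, C4 is bonded to O9 and carries the methyl group of the alkyne, and C3 keeps its hydrogen and is now bonded to C8. C8 is a stereocentre, drawn as one configuration, with its hydrogen, the para-fluorophenyl group, N2 and C3 as its four neighbours. Of the five reacting atoms, three bear a carbon substituent: the methyl groups on N2 and C4 and the aryl group on C8. At the saddle point, these reacting atoms form a ring of five atoms.

Counted from the complex of the two partners, the energies are electronic, at B3LYP-D3(BJ)/def2-SVP in the gas phase; how far a bond has come is measured by the share made of its change in Wiberg bond order from end to end of the path. This step's barrier is 20.0 kcal/mol and its reaction energy -35.8 kcal/mol. At the saddle point C8-C3 measures 2.17 Å (bond order 0.35) and O9-C4 measures 2.11 Å (bond order 0.31). 32%: so far, on the mean, the two forming bonds have come at the saddle point; over 223 steps of the class, computed alike, the median is 31%, and the middle eight tenths run from 28% to 33%: this step lies at the upper edge of that span, within a point of its end. Cut in two at their median reaction energy, -43.3 kcal/mol, these steps part so: the more downhill half has its saddle points at a median of 29%, the other half at 32%: in this class the bonds have come less far at the saddle points of the more downhill steps; this step is of the less downhill half. Three classes computed alike, in the order of their median reaction energies, each with that median and with the median of how far the bonds have come at its saddle points: this step's own class, 223 steps: -43.3 kcal/mol, 31%; 54 steps of the kind a ring closure of an alpha-diazoimine to a 1,2,3-triazole: -22.4 kcal/mol, 20%; 128 steps of the kind a loss of dihydrogen from a five-membered ring (a 1,4-elimination across the ring): +10.1 kcal/mol, 47%. Eight of ten or more of the steps of this step's class keep within 3 points of its median; allow for as much on a next step of the class; less far the more downhill that next step is.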